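`CC/[CH:6]=[CH:2]/[CH:7]=[CH2:3].N#C[C:9]#[CH:1]>>CC[C@H:6]1[CH:2]=[CH:7][CH2:3][C:9](C#N)=[CH:1]1`

`COC/[CH:6]=[CH:2]/[CH:7]=[CH2:3].N#C[C:9]#[CH:1]>>COC[C@@H:6]1[CH:2]=[CH:7][CH2:3][C:9](C#N)=[CH:1]1`

Each of the two reactions drawn here, read from left to right, is a Diels-Alder reaction with an alkyne as the dienophile.

One group is all that separates the two structures: the substituent on C6 is an ethyl group in the ethyl member and a methoxymethyl group in the methoxymethyl member. In the drawing, that change is one oxygen atom placed between the methylene and the methyl of the side chain. Everything else is common to both reactions. The diene is a four-carbon chain, C3, C7, C2 and C6, with double bonds C3-C7 and C2-C6 and a methylene end at C3. The dienophile is a terminal alkyne, with a hydrogen on C1 and a cyano group on C9. Two bonds form, C3-C9 and C6-C1, and none breaks as drawn. C3-C7 and C2-C6 drop to single bonds, C7-C2 rises to a double bond, and C9-C1 drops to a double bond. The varied group stands directly on C6, an atom that gains a bond, at one end of the diene. Each product is a six-membered carbocycle with ring double bonds C7-C2 and C9-C1, a methylene at C3, the cyano group on C9, and the ethyl or methoxymethyl group on C6.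

Either member's barrier starts from the separated molecules; every barrier below is an electronic energy at B3LYP-D3(BJ)/def2-SVP; a gap is called only where it is larger than 1.0 kcal/mol; no structure is optimised anew in the solvent model: the geometries are the gas-phase ones.

The barriers in the gas phase are 13.4 kcal/mol for the ethyl member and 11.9 kcal/mol for the methoxymethyl member: the methoxymethyl member has the lower barrier, by 1.5 kcal/mol.

In a conductor-like polarizable continuum model of acetonitrile one finds a barrier of 12.7 kcal/mol for the ethyl member and of 12.2 kcal/mol for the methoxymethyl member: the two lie 0.5 kcal/mol apart, too close to call.

Going from the gas phase to the conductor-like model of acetonitrile, the barrier of the ethyl member moves by -0.7 kcal/mol, that of the methoxymethyl member by +0.3 kcal/mol; the gap between the two, counted as the methoxymethyl member's barrier less the ethyl member's, changes from -1.5 kcal/mol to -0.5 kcal/mol, by 1.0 kcal/mol.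

Taking the counted pairs of the class together, 195 pairs of 214 reactions, barriers move by 0.7 kcal/mol in the median, gaps by 0.5 kcal/mol, each taken without its sign; in eight of ten pairs the gap moves by 0.9 kcal/mol at most; 122 of the pairs have a gap that is called in the gas phase: in the conductor-like model of acetonitrile the order is kept in 108 of these, turned round in none and too close to call in 14; this pair is among those counted.

For a further pair of this class, the gap in the gas phase carries over to the conductor-like model of acetonitrile as it is, within 0.9 kcal/mol in eight cases of ten; against a gap's 0.5 kcal/mol, a barrier's own median move is 0.7 kcal/mol: more, but not twice as much; these numbers are on the change of medium alone, not on how true the continuum model is.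

Here the gap moves by 1.0 kcal/mol, which is beyond the allowance of 0.9 kcal/mol; the pair's order, called in the gas phase, comes too close to call in the conductor-like model of acetonitrile.

How often such an estimate holds was counted on some computed cases of the class; for further cases it may hold less often.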